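What the forecaster could see were the drawn structures, the bonds that change, and the level and medium at which an answer was wanted; what it could not see was any energy, distance or bond order of the calculation. The whole step is `CO/[CH:2]=[CH:5]/[CH:7]=[CH2:9].C[N:4]=[O:1]>>CO[C@@H:2]1[CH:5]=[CH:7][CH2:9][O:1][N:4]1C`. In the naming used below, partner A is `[CH2:9]=[CH:7]/[CH:5]=[CH:2]/OC`, which bears C2, C5, C7 and C9, and partner B is `C[N:4]=[O:1]`, which bears O1 and N4. A methoxy group stands on C2, at one end of the four-carbon chain, and C9 is the methylene end. The nitrogen N4 carries a methyl group and is drawn with a double bond to O1. In the product C2 is joined to N4 and C9 to O1, so a ring closes. As drawn, that ring has six members, and it keeps one double bond, between C5 and C7.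

From these structures the forecaster reasoned toward four quantities. It reasoned that the nitrogen-oxygen double bond would be strongly electrophilic. The forecaster argued that a methoxy group at a chain terminus should make the four-carbon unit as a whole more nucleophilic, so that the barrier should come out below the range it associated with all-carbon cycloadditions. On the two new bonds, the forecaster thought that positive character would gather on the carbon whose bond closes later. It reasoned that an alkoxy oxygen could stabilise such a carbon, so C2-N4 was expected to be the longer contact at the saddle point and C9-O1 the shorter one. The forecaster argued further that a carbon-oxygen bond should be the shorter of the two at equilibrium, which it thought would add to the same difference. Finally, the forecaster assumed a strong release of heat and two activated partners, so it expected an early transition state.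

The account of the calculation can begin with geometry. At the saddle point the reacting atoms form a ring of six atoms, in the exo arrangement, and the optimised structure has a single imaginary frequency of 384i cm-1. For the bond at the methoxy-bearing carbon, the structure shows a C2-N4 distance of 1.99 Å at the transition state. The forecast of 2.38 Å for C2-N4 came out 0.39 Å too long. At the methylene end of the chain there is a C9-O1 distance of 2.08 Å. On that second contact, the forecast of 1.98 Å for C9-O1 came out 0.10 Å too short, which counts as a hit. For reference, the same two contacts end as a C2-N4 distance of 1.46 Å at the product end of the path and a C9-O1 distance of 1.42 Å.

How far the bonding has come is a separate question from distance, and it needs a definition: by bond order is meant the Wiberg bond order in the IAO basis, by charge the IAO charge, at B3LYP-D3(BJ)/def2-SVP. Within the imaginary mode, of the stretching of the two forming bonds in the imaginary mode, C2-N4 makes up 54%. In terms of bond order, C2-N4 has covered 43% of the way to its product bond order at the transition state, and C9-O1 has covered 38% of the way to its product bond order. The two forming bonds have made 41% of their change in bond order on average. The chain and the nitrogen-oxygen unit are described by a C5-C7 bond order of 1.45, a C2-C5 bond order of 1.31 and an N4-O1 bond order of 1.45. Along the path the bonds change in one stage. Regarding the position of the saddle point along that path, the blind forecast that the transition state would be early does not hold: the saddle point is central.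

The charges give one further descriptor of the same structure. In the calculation, partner A has given up 0.22 e of charge at the transition state.

Energies come last, and their convention has to be fixed beforehand: unless something else is named, an energy here is an enthalpy at ωB97M-V/def2-TZVP on geometries from B3LYP-D3(BJ)/def2-SVP in the gas phase, and a barrier is counted from the separated molecules. The cycloaddition has a reaction energy in enthalpy between the separate, relaxed molecules of the two sides at ωB97M-V/def2-TZVP//B3LYP-D3(BJ)/def2-SVP in the gas phase that comes to -28.4 kcal/mol. A decomposition of the climb into the contributions of the two partners is also available: the 26.4 kcal/mol of electronic energy to distort partner A, the 4.4 kcal/mol of electronic energy to distort partner B and the electronic interaction energy of -18.8 kcal/mol between them add up to the barrier of 12.0 kcal/mol in electronic energy above the separated molecules at B3LYP-D3(BJ)/def2-SVP in the gas phase. Between the two distortion terms, the electronic distortion energy of partner A at B3LYP-D3(BJ)/def2-SVP in the gas phase, 26.4 kcal/mol, is larger than that of partner B, 4.4 kcal/mol. For the quantity that was asked for, the computed profile has a barrier in enthalpy above the separated molecules at ωB97M-V/def2-TZVP//B3LYP-D3(BJ)/def2-SVP in the gas phase that comes to 22.2 kcal/mol. The blind forecast of 9.5 kcal/mol for the barrier in enthalpy above the separated molecules at ωB97M-V/def2-TZVP//B3LYP-D3(BJ)/def2-SVP in the gas phase came out 12.7 kcal/mol too low.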